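Which bonds have to be made and broken in `CC(=O)/[CH:9]=[N+:6](/C)[O-:4].C[C:7]([N+](=O)[O-])=[CH2:3]>>CC(=O)[C@@H:9]1[N:6](C)[O:4][CH2:3][C@:7]1(C)[N+](=O)[O-]`?

The step drawn here, read from left to right, is a 1,3-dipolar cycloaddition of a nitrone to an alkene.

Two bonds have to be made: C9-C7 forms between the carbon end of the nitrone and the substituted carbon of the alkene, and O4-C3 forms between the nitrone oxygen and the methylene end of the alkene. No atom parts from its partner. C9-N6 drops to a single bond, and C7-C3 drops to a single bond. In the nitrone, C9 carries one hydrogen and an acetyl group, N6 carries a methyl group and a formal positive charge, and O4 carries a formal negative charge. In the alkene, C7 bears a methyl group and a nitro group, and C3 bears two hydrogens. The product is a saturated five-membered ring running through C9, N6, O4, C3 and C7, in which N6 and O4 have no formal charge and C9 and C7 are stereocentres. The transition state is exo, with nitro as the reference group on the alkene, and s-trans at the carbonyl group on C9.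

As its zero a barrier has the separated molecules; one level serves throughout, B3LYP-D3(BJ)/def2-SVP, and the energies are electronic; the geometries are those optimised in the gas phase, and a solvent model enters by single-point energies on them. For this step the calculation gives a barrier of 8.9 kcal/mol in the gas phase and of 9.3 kcal/mol in a conductor-like polarizable continuum model of toluene, and the shift is +0.4 kcal/mol. Looking at all 489 counted steps of this class, the shifts centre on a median of +1.6 kcal/mol, with eight of ten inside +0.9 kcal/mol to +2.4 kcal/mol; this step belongs to those counted and lies below that span. If a further step of this class is in question, add 1.6 kcal/mol to the value in the gas phase, and the result estimates that step's barrier in the conductor-like model of toluene, plus or minus 0.8 kcal/mol (so far does the span reach from its median); the margin tells how well the one medium's barrier can stand in for the other's, nothing on the continuum model's accuracy. On the present step 8.9 kcal/mol plus 1.6 kcal/mol comes out at 10.5 kcal/mol, beside 9.3 kcal/mol computed in the conductor-like model of toluene; the two lie 1.2 kcal/mol apart, outside the margin; with nothing added the gap would be 0.4 kcal/mol: on this step the rule does worse than leaving the barrier as it is.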